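The step, with labels on the reacting atoms, is `FC(F)(F)[C:3]#[N+:7][O-:9].C[C@H](Br)[CH:5]=[O:6]>>C[C@H](Br)[C@H:5]1[O:9][N:7]=[C:3](C(F)(F)F)[O:6]1`.

As drawn, from left to right, this step is a 1,3-dipolar cycloaddition of a nitrile oxide to a carbonyl group.

What sits at the reacting atoms? In the nitrile oxide `[O-:9][N+:7]#[C:3]C(F)(F)F`, C3 carries a trifluoromethyl group and is triply bonded to N7. N7 bears a formal positive charge and is bonded to O9, which bears a formal negative charge. In the aldehyde `C[C@H](Br)[CH:5]=[O:6]`, C5 carries one hydrogen and is doubly bonded to O6. Next to C5 stands a carbon that bears bromine, a methyl group and a hydrogen, and this carbon is a stereocentre as drawn.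

Which bonds change? Two bonds form: C3-O6 joins the nitrile carbon to the carbonyl oxygen, and O9-C5 joins the oxide oxygen to the carbonyl carbon. O6-C5 drops to a single bond. C3-N7, triple in the reactant, is double in the product.

What does the product contain? In `C[C@H](Br)[C@H:5]1[O:9][N:7]=[C:3](C(F)(F)F)[O:6]1`, the atoms C5, O9, N7, C3 and O6 make up a five-membered ring. C5 is now a stereocentre bearing two oxygens, and C3 bears the trifluoromethyl group between N7 and O6. The drawing of the product has no formal charges.

No structure was relaxed in a solvent model: each such model acts on the gas-phase geometries as they are; every barrier here is an electronic energy at B3LYP-D3(BJ)/def2-SVP; every barrier is taken from the separated molecules. For this step the calculation gives a barrier of 10.4 kcal/mol in the gas phase and of 12.9 kcal/mol in a conductor-like polarizable continuum model of acetonitrile, a shift of +2.5 kcal/mol with the change of medium. Among the steps counted for the class, 72 in all, eight of ten shifts lie from +2.3 kcal/mol to +3.5 kcal/mol, around a median of +2.8 kcal/mol; this step is one of the counted; it lies within that span. Should a further step of the class come up, the estimate of the barrier in the conductor-like model of acetonitrile is the value in the gas phase plus 2.8 kcal/mol, plus or minus 0.7 kcal/mol, the span's greatest distance from the median; what the margin covers is the shift's spread among the counted steps, not a model's error. This step's barrier by the rule is 10.4 kcal/mol plus 2.8 kcal/mol, which is 13.2 kcal/mol; the calculation in the conductor-like model of acetonitrile gives 12.9 kcal/mol; the gap, 0.3 kcal/mol, lies inside the margin; without the 2.8 kcal/mol of the rule the gap is 2.5 kcal/mol.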